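`C/[N+:3]([CH2-:8])=[CH:5]/[C:7](C)=[O:10].C[C:4]#[C:2]Br`

C5-C2 and C8-C4 are the two bonds that have to be made in `C/[N+:3]([CH2-:8])=[CH:5]/[C:7](C)=[O:10].C[C:4]#[C:2]Br>>C[N:3]1[CH2:8][C:4](C)=[C:2](Br)[C@H:5]1[C:7](C)=[O:10]`, and the drawing breaks no bond outright. The step drawn here, read from left to right, is a 1,3-dipolar cycloaddition of an azomethine ylide to an alkyne. The ylide `[CH2-:8]/[N+:3](C)=[CH:5]\[C:7](C)=[O:10]` is an open chain of three reacting centres, C8, N3 and C5. C8 is a methylene end with two hydrogens and the formal negative charge. N3 carries the formal positive charge and a methyl group, and a double bond joins it to C5. C5 bears one hydrogen and an acetyl group, whose carbonyl carbon is C7 and whose oxygen is O10. The alkyne `C[C:4]#[C:2]Br` has a triple bond between C2 and C4, and neither carbon bears hydrogen: C2 holds a bromine atom and C4 a methyl group. The drawing joins the acetyl-bearing C5 to the bromine-bearing C2, and the methylene carbon C8 to the methyl-bearing C4. The product `C[C:7](=[O:10])[C@@H:5]1[C:2](Br)=[C:4](C)[CH2:8][N:3]1C` holds a new five-membered ring of N3, C8, C4, C2 and C5, and it carries no formal charges. C2-C4 drops from a triple to a double bond within that ring, and C5, a stereocentre as drawn, bears the acetyl group, one hydrogen and a single bond to N3. Measured from the separated molecules, the two barriers share one level, B3LYP-D3(BJ)/def2-SVP, which also gave geometries and harmonic frequencies; each gas counts as ideal, 1 atm, 298.15 K; in this class two molecules meet at the saddle point. Zero-point energy, thermal enthalpy and entropy all change on the way up; the first two changes, and minus the temperature times the third, make the electronic barrier a free energy of activation. In electronic energy the barrier is 3.4 kcal/mol, in free energy 15.7 kcal/mol: this step's correction comes to +12.3 kcal/mol. At the saddle point the two partners travel and tumble as one body; the free motion that is lost shows in the entropy term, +11.7 kcal/mol by itself. Four in five of 56 counted steps of the class show a correction from +12.0 kcal/mol to +14.0 kcal/mol, median +12.9 kcal/mol; this step's correction lies inside that range. To estimate a further step of this class, add 12.9 kcal/mol to its electronic barrier and expect to be within 1.1 kcal/mol, as for at least four in five counted steps. For this step the sum is 16.3 kcal/mol, the computed barrier 15.7 kcal/mol: a gap of 0.6 kcal/mol, inside the margin.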